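In `CCC/[C:5]([C:1](C)=[O:8])=[C:7](\C)[CH3:4]>>CCC/[C:5](=[C:1](\C)[OH:8])[C:7](C)=[CH2:4]`, a propyl chain sits on C5 and a methyl group on C1, the carbonyl carbon that bears O8. The step drawn here, read from left to right, is a [1,5] sigmatropic shift of hydrogen from a methyl group, cis to the carbonyl group, to the oxygen of an enone or enal, giving a dienol. The reactant, `CCC[C:5]([C:1](C)=[O:8])=[C:7](C)[CH3:4]`, is an enone: C1 is double-bonded to O8 and singly bonded to C5, and C5 is double-bonded to C7. C7 carries two methyl groups; the one labelled C4 holds H4 and two further hydrogens, and O8 carries no hydrogen on this side. The product, `[CH2:4]=[C:7](C)/[C:5](CCC)=[C:1](/C)[OH:8]`, is a dienol. Its C1 bears the hydroxyl group, made up of O8 and the former H4, beside the methyl group, and is double-bonded to C5. C5 is singly bonded to C7, which carries one methyl group and is double-bonded to C4, now a methylene end with two hydrogens. The new bond on the product side is H4-O8, and H4-C4 is gone. C4-C7 rises to a double bond, and C5-C1 rises to a double bond. C7-C5 drops to a single bond, and C1-O8 drops to a single bond. Both levels are run on one set of geometries, from B3LYP-D3(BJ)/def2-SVP; the energies are electronic, in the gas phase; a reaction energy is the difference between the reactant and the product, each at its lowest located minimum. For this step the calculation gives a reaction energy of 8.5 kcal/mol at M06-2X/def2-TZVP and of 10.1 kcal/mol at ωB97M-V/def2-TZVP; that is a shift of +1.6 kcal/mol. Among the 153 steps counted for this class, shifts run from +1.5 kcal/mol to +2.0 kcal/mol in eight cases of ten, with a median of +1.8 kcal/mol; this step, one of those counted, lies inside that span. For a further step in this class, add 1.8 kcal/mol to its reaction energy at M06-2X/def2-TZVP to estimate the one at ωB97M-V/def2-TZVP, usually to within 0.3 kcal/mol (how far that span reaches from its median); it is the shift's spread that the margin measures: how near either level comes to the true value is another matter. Worked on this step, 8.5 kcal/mol plus 1.8 kcal/mol makes 10.3 kcal/mol, where ωB97M-V/def2-TZVP gives 10.1 kcal/mol; the difference, 0.2 kcal/mol, is inside the margin.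

How often such an estimate holds was counted on some computed cases of the class; for further cases it may hold less often.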